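`C[N:8]([CH:4]=[O:2])[SiH:9](C)C`

Let us start with what the drawing gives us. The reactant has a nitrogen, N8, that carries three groups: a methyl group, a formyl group made of C4 and O2, and a dimethylsilyl group built on Si9. Si9 holds two methyl groups and one hydrogen besides N8, four neighbours in all. C4 holds its own hydrogen, and O2 is bonded to C4 alone. N8, C4 and O2 make a chain of three atoms, and Si9 sits on one end of that chain.

We write the step as `C[N:8]([CH:4]=[O:2])[SiH:9](C)C>>C/[N:8]=[CH:4]/[O:2][SiH:9](C)C`.

As drawn, from left to right, this step is a 1,3-shift of a silyl group from nitrogen to oxygen.

The drawing tells us which bonds must change. Si9-O2 is a new bond, and Si9-N8 breaks. N8-C4 rises to a double bond, and C4-O2 drops to a single bond. In the product, N8 bears its methyl group and a double bond to C4, while O2 links C4 to Si9. C4 has the same three neighbours on both sides of the arrow: N8, O2 and its hydrogen. The methyl group on N8 stays in place, and so do the two methyl groups and the hydrogen on Si9.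

For heights and distances we turn to the calculation. A word on conventions: energies are given in electronic energy at B3LYP-D3(BJ)/def2-SVP in the gas phase, unless something else is named, and a barrier is counted from the minimum at the reactant end of the path. Likewise, by bond order is meant the Wiberg bond order in the IAO basis.

We follow Si9 along the path, keeping our eyes on its distances to O2 and N8. 3% into the stretch of the path in which the bonds change, the electronic energy at B3LYP-D3(BJ)/def2-SVP in the gas phase stands at 6.2 kcal/mol above the minimum at the reactant end of the path; Si9-O2 is 2.56 Å long (bond order 0.08), Si9-N8 is 1.83 Å long (0.72).

Where does the transition state lie? The transition state comes at 41% of the stretch of the path in which the bonds change.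

How high does that saddle point stand? The calculation gives an 18.9 kcal/mol barrier in electronic energy above the minimum at the reactant end of the path at B3LYP-D3(BJ)/def2-SVP in the gas phase, and beside it stands a 16.5 kcal/mol barrier in electronic energy above the minimum at the reactant end of the path at ωB97M-V/def2-TZVP//B3LYP-D3(BJ)/def2-SVP in the gas phase.

How far has the bond change come at the saddle point, taken over the two bonds to Si9? The two forming and breaking bonds have made 49% of their change in bond order at the transition state, on average: by that measure (under 40% early, over 60% late) it is central; where it lies on the way, in per cent of the stretch, is another measure. Along the path the bonds change in one stage.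

We go on along the path and look again at Si9, with O2 and N8 as its two partners. 98% into the stretch of the path in which the bonds change, the electronic energy at B3LYP-D3(BJ)/def2-SVP in the gas phase stands at 7.0 kcal/mol above the minimum at the reactant end of the path; Si9-O2 is 1.75 Å long (bond order 0.68), Si9-N8 is 2.64 Å long (0.08).

At 98% of that stretch the path is not yet at its end: the energy there lies 3.3 kcal/mol above the minimum at the product end of the path. The calculation closes with a reaction energy in electronic energy between the minima at the two ends of the path at B3LYP-D3(BJ)/def2-SVP in the gas phase that comes to 3.7 kcal/mol.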